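`[O:9]=[CH2:8].CN(N)[CH:5](C)[NH2:3]`

The bonds to be made, C8-H5 and O9-H3, and those to be broken, C5-H5 and N3-H3, have their non-hydrogen atoms labelled in the reaction as drawn: `[O:9]=[CH2:8].CN(N)[CH:5](C)[NH2:3]>>[OH:9][CH3:8].[H]/[N:3]=[C:5](\C)N(C)N`. The steps of one class all share one pattern of changing bonds between the same elements; in this step a carbon-hydrogen bond forms, a hydrogen-oxygen bond forms, a carbon-hydrogen bond breaks, a hydrogen-nitrogen bond breaks, a carbon-nitrogen single bond becomes a double bond and a carbon-oxygen double bond becomes a single bond; the members are steps that start from two molecules, taken from a public data set and computed anew. The sorting looks at the changing bonds and at which of them share an atom, at nothing beyond in the molecules; the members hold up to 9 non-hydrogen atoms. One molecule is formaldehyde, `[CH2:8]=[O:9]`, whose carbonyl unit is C8 and O9; C8 carries two hydrogens and nothing else. The other, `C[CH:5]([NH2:3])N(C)N`, is an open-chain molecule built on the saturated carbon C5. C5 carries four substituents: the hydrogen H5, a methyl group, the amino nitrogen N3, and a tertiary nitrogen that bears a methyl group and an amino group of its own, which makes a hydrazine unit. N3 carries two hydrogens, and H3 is the one that takes part. H5 passes from C5 to C8, and H3 passes from N3 to O9, in the same step. C5-N3 rises to a double bond, and C8-O9 drops to a single bond. At the saddle point the reacting atoms C8, O9, H3, N3, C5 and H5 form a ring of six atoms. One product is methanol, `[CH3:8][OH:9]`, in which C8 now bears three hydrogens and O9 bears the former H3. In the other product, `[H]/[N:3]=[C:5](\C)N(C)N`, N3 holds one hydrogen and C5 holds the methyl group and the hydrazine nitrogen beside N3. Geometries from B3LYP-D3(BJ)/def2-SVP; on them electronic energies in the gas phase, barriers from the separated molecules. From M06-2X/def2-TZVP to ωB97M-V/def2-TZVP this step's barrier goes from 23.0 kcal/mol to 23.8 kcal/mol: by +0.8 kcal/mol. Among the 47 steps of its class computed alike the median move is +1.3 kcal/mol; between +0.7 kcal/mol and +2.2 kcal/mol lie eight of ten: this step lies inside that span. The barrier at ωB97M-V/def2-TZVP of a next step computed alike is estimated by its barrier at M06-2X/def2-TZVP with the class's median added, give or take 0.9 kcal/mol: the sum lay that near in eight of ten or more of the steps counted. This step's own barriers, 23.0 kcal/mol at M06-2X/def2-TZVP and 23.8 kcal/mol at ωB97M-V/def2-TZVP, differ by 0.8 kcal/mol; once the median is added the distance is 0.5 kcal/mol (the sum: 24.3 kcal/mol): within the allowance. This step is itself among the 47 steps counted.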